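In the labelled reaction `COC(OC)/[C:2](=[N:4]\C)[O:6][c:1]1ccccc1>>COC(OC)[C:2]([N:4](C)[c:1]1ccccc1)=[O:6]`, C1-N4 forms and C1-O6 breaks. The step drawn here, read from left to right, is a Chapman rearrangement. The reactant is an imidate built around C2, a carbon with three partners: the nitrogen N4 through a double bond, the oxygen O6 through a single bond, and a dimethoxymethyl group, whose own carbon carries one hydrogen and two methoxy groups. N4 has a methyl group as its second partner. O6 links C2 to C1, a ring carbon of a phenyl group that has no hydrogen of its own and whose ring carries no further substituent. The two sides are isomers, with no fragment entering or leaving. C1 passes from O6 to N4, a shift of the phenyl group from oxygen to nitrogen across C2. The product is an amide, and its nitrogen N4 is bonded to three carbons: C1, C2 and the methyl carbon. O6 has C2 as its sole partner and stands as the carbonyl oxygen. O6-C2 rises to a double bond, and C2-N4 drops to a single bond. Both levels are run on one set of geometries, from B3LYP-D3(BJ)/def2-SVP; reaction energies are differences between the reactant and the product, each at its lowest located minimum; the energies are electronic, in the gas phase. From B3LYP/def2-SVP to B3LYP-D3(BJ)/def2-SVP this step's reaction energy goes from -18.0 kcal/mol to -21.5 kcal/mol; that is a shift of -3.5 kcal/mol. Over 151 counted steps of this class, shifts run from -3.4 kcal/mol to -1.7 kcal/mol in eight cases of ten, with a median of -2.4 kcal/mol; this step is among those counted and lies under that span. With a further step of this class in hand, the reaction energy at B3LYP-D3(BJ)/def2-SVP is estimated as the one at B3LYP/def2-SVP less 2.4 kcal/mol, allowing 1.0 kcal/mol, that span's farthest reach from its median; such a margin covers the move from one level to the other and says nothing of the error left at the second. Applied to this step, the rule turns -18.0 kcal/mol into -20.4 kcal/mol (less 2.4 kcal/mol), where B3LYP-D3(BJ)/def2-SVP gives -21.5 kcal/mol; the difference, 1.1 kcal/mol, is outside the margin.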